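What has to change in `CNC(=O)[C@H:6]([CH:7]=[CH2:2])[O:3][C:8](C)=[CH2:1]` for it to become `CNC(=O)/[CH:6]=[CH:7]/[CH2:2][CH2:1][C:8](C)=[O:3]`? One bond, C1-C2, forms between the two methylene ends, and one bond, O3-C6, breaks. The other four bonds of the chain adjust around these two. C8-O3 rises to a double bond, and so the enol ether oxygen ends as a ketone oxygen. C6-C7 rises to a double bond next to the amide group. C1-C8 drops to a single bond. C7-C2 drops to a single bond. At the saddle point the reacting atoms form a ring of six atoms, in a boat shape, with the amide carbonyl s-cis to the developing C6-C7 double bond.

Before any energy is quoted, a sceptic asks what kind of energy it is, where the geometries come from and from which point the climb is counted. Here is the convention: what follows is electronic energy at B3LYP-D3(BJ)/def2-SVP in the gas phase wherever nothing else is named, with each barrier counted from the reactant at its lowest located minimum.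

How high is the climb at the level that found the geometries? The computed answer is a barrier of 27.9 kcal/mol in electronic energy above the reactant at its lowest located minimum at B3LYP-D3(BJ)/def2-SVP in the gas phase.

Is that number a property of the molecule alone, or does it also depend on how the energy is evaluated? The optimised structures are kept as they are and the energy is taken anew. The next result is a barrier of 25.9 kcal/mol in electronic energy above the reactant at its lowest located minimum at B3LYP-D3(BJ)/6-31G(d)//B3LYP-D3(BJ)/def2-SVP in the gas phase. The third evaluation yields a barrier of 36.2 kcal/mol in electronic energy above the reactant at its lowest located minimum at M06-2X/6-311+G(d,p)//B3LYP-D3(BJ)/def2-SVP in the gas phase.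

What does the step give back once C1-C2 is made? At the geometry's own level the calculation finds a reaction energy of -21.0 kcal/mol in electronic energy between the separate, relaxed molecules of the two sides at B3LYP-D3(BJ)/def2-SVP in the gas phase. Next stands a reaction energy of -22.3 kcal/mol in electronic energy between the separate, relaxed molecules of the two sides at B3LYP-D3(BJ)/6-31G(d)//B3LYP-D3(BJ)/def2-SVP in the gas phase. The third value is a reaction energy of -19.8 kcal/mol in electronic energy between the separate, relaxed molecules of the two sides at M06-2X/6-311+G(d,p)//B3LYP-D3(BJ)/def2-SVP in the gas phase.

By how much, then, does each of the two further barriers differ from the starting one? For the first of them, going from B3LYP-D3(BJ)/def2-SVP to B3LYP-D3(BJ)/6-31G(d)//B3LYP-D3(BJ)/def2-SVP, in electronic energy in the gas phase, lowers the barrier, counted from the reactant at its lowest located minimum, by 2.0 kcal/mol. For the other, going from B3LYP-D3(BJ)/def2-SVP to M06-2X/6-311+G(d,p)//B3LYP-D3(BJ)/def2-SVP, in electronic energy in the gas phase, raises the barrier, counted from the reactant at its lowest located minimum, by 8.3 kcal/mol.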